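Let us start from what is drawn on the board: `C[S-:2].C#CC[N+:6](C)(C)[CH3:9]>>C[S:2][CH3:9].C#CC[N:6](C)C`. C9 is a methyl carbon bonded to N6. N6 bears a formal positive charge and carries, besides C9, two further methyl groups and a methylene that leads to a carbon-carbon triple bond. S2 bears a formal negative charge and one methyl group.

The step drawn here, read from left to right, is a bimolecular nucleophilic substitution at an onium salt by an anion.

Partner A is `C[S-:2]`, which bears S2, and partner B is `C#CC[N+:6](C)(C)[CH3:9]`, which bears N6 and C9. Two bonds are at stake: S2-C9 forms and C9-N6 breaks. So we have several open questions on the board. How long are these two bonds at the saddle point? How far has each one come there? Which partner gives electrons? What does it cost to bend each partner into shape? How high is the climb, and where does the step end?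

We take the ends of the path as our reference, and the optimised structures have C9-N6 measuring 1.50 Å at the reactant end of the path and S2-C9 measuring 1.82 Å at the product end of the path. The saddle point shows lengths of 2.46 Å for S2-C9 and 1.99 Å for C9-N6 at the transition state, with an angle S2-C9-N6 of 177° at the transition state.

To say how far each bond has come, we need a measure: by bond order is meant the Wiberg bond order in the IAO basis, by charge the IAO charge, at B3LYP-D3(BJ)/ma-def2-SVP (with p functions on hydrogen). On that measure, S2-C9 has made 45% of its change in bond order at the transition state, and C9-N6 has made 53% of its change in bond order. Taking the pair, the two forming and breaking bonds have made 49% of their change in bond order on average, and the transition state is central.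

Now for the electrons. On the sulfur we compare -0.82 e on S2 at the reactant end of the path with -0.55 e on S2 at the transition state. Looking at the whole molecules, partner A has given up 0.39 e of charge at the transition state, and partner B has taken up 0.39 e of charge at the transition state.

Next we turn to the cost of reaching this geometry, and that brings energies onto the board. Here the level is ωB97M-V/def2-TZVP//B3LYP-D3(BJ)/ma-def2-SVP (with p functions on hydrogen) in a conductor-like polarizable continuum model of acetonitrile, energies are told in electronic energy and a barrier is measured from the complex of the two partners, save where something else is named; the geometries were optimised in that medium too. The electronic distortion energy of partner B at B3LYP-D3(BJ)/ma-def2-SVP (with p functions on hydrogen) in a conductor-like polarizable continuum model of acetonitrile, 31.6 kcal/mol, is larger than that of partner A, 0.1 kcal/mol. Against that cost stands an electronic interaction energy of -15.2 kcal/mol between the two distorted partners at the transition state at B3LYP-D3(BJ)/ma-def2-SVP (with p functions on hydrogen) in a conductor-like polarizable continuum model of acetonitrile.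

How high, then, is the climb? In the calculation, level after level on the same structures (the saddle point and the minima on both sides, from B3LYP-D3(BJ)/ma-def2-SVP (with p functions on hydrogen)), the barrier in electronic energy above the complex of the two partners in a conductor-like polarizable continuum model of acetonitrile reads 23.2 kcal/mol at B3LYP-D3(BJ)/ma-def2-SVP (with p functions on hydrogen), 26.6 kcal/mol at M06-2X/def2-TZVP, 23.6 kcal/mol at PBE0-D3(BJ)/def2-TZVP, 27.0 kcal/mol at ωB97X-D/def2-TZVP and 26.6 kcal/mol at ωB97M-V/def2-TZVP.

And where does the step end? The computed profile closes with a reaction energy that comes to -12.7 kcal/mol between the minima at the two ends of the path, in electronic energy at ωB97M-V/def2-TZVP//B3LYP-D3(BJ)/ma-def2-SVP (with p functions on hydrogen) in a conductor-like polarizable continuum model of acetonitrile.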